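The bonds to be made and broken are read off the step `C[C:3](N)=[CH2:4].[H]/[N:8]=[C:5](/N)[CH3:6]>>C[C:3](N)([NH:8][C:5](N)=[CH2:6])[CH3:4]`: C3-N8 and C4-H6 form, and C6-H6 breaks. H6 leaves C6, the methyl carbon of `[H]/[N:8]=[C:5](\[CH3:6])N`, and arrives on C4, the methylene end of `[CH2:4]=[C:3](C)N`. N8 keeps its own hydrogen and links C3 to C5 in `[CH2:6]=[C:5](N)[NH:8][C:3](C)([CH3:4])N`. Three further bonds change in the drawing: C5-C6 rises to a double bond, N8-C5 drops to a single bond, and C3-C4 drops to a single bond. C3 keeps its methyl group and its amino group, and C5 keeps its amino group; neither amino group is among the bonds that change. At the saddle point the reacting atoms C3, C4, H6, C6, C5 and N8 form a ring of six atoms.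

That saddle point and the minima on both sides were optimised at B3LYP-D3(BJ)/def2-SVP, which is the geometry's own level. The other levels are single points on those geometries: B3LYP/def2-SVP, M06-2X/def2-TZVP and ωB97M-V/def2-TZVP. A barrier for this step is therefore always a barrier at some level, and three matters are open. What does the dispersion term do to the barrier at the geometry's own level? In which direction, and by how much, does the barrier shift on going from that level to each single point? And how high is the barrier at each level?

What follows is electronic energy at B3LYP-D3(BJ)/def2-SVP in the gas phase wherever nothing else is named, with each barrier counted from the separated molecules.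

The dispersion term belongs to the geometry's own level, and the account begins there. At B3LYP-D3(BJ)/def2-SVP, in electronic energy, the D3(BJ) dispersion term lowers the barrier, counted from the separated molecules, by 7.4 kcal/mol. The next single point brings another functional and another basis set. In electronic energy in the gas phase, the change from B3LYP-D3(BJ)/def2-SVP to M06-2X/def2-TZVP//B3LYP-D3(BJ)/def2-SVP raises the barrier, counted from the separated molecules, by 9.2 kcal/mol. The last single point keeps that basis set and brings a further functional. In electronic energy in the gas phase, the change from B3LYP-D3(BJ)/def2-SVP to ωB97M-V/def2-TZVP//B3LYP-D3(BJ)/def2-SVP raises the barrier, counted from the separated molecules, by 9.4 kcal/mol.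

With the shifts told, the barriers themselves can be set down, level by level, in the same order. With the saddle point and the minima on both sides kept as optimised at B3LYP-D3(BJ)/def2-SVP, the barrier in electronic energy above the separated molecules in the gas phase comes to 29.4 kcal/mol at B3LYP-D3(BJ)/def2-SVP, 36.8 kcal/mol at B3LYP/def2-SVP, 38.7 kcal/mol at M06-2X/def2-TZVP and 38.8 kcal/mol at ωB97M-V/def2-TZVP.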